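Which bonds have to be made and broken in `COC(=O)c1ccc([C:6]2=[CH:2][CH2:5][CH:4]=[CH:7][CH2:11]2)cc1>>COC(=O)c1ccc(-[c:6]2[cH:2][cH:5][cH:4][cH:7][cH:11]2)cc1.[H][H]`? The step drawn here, read from left to right, is a loss of dihydrogen from a cyclohexa-1,4-diene to an arene. You make one bond, H5-H11, and you break two, H5-C5 and C11-H11. Now read the reactant. You have a six-membered carbon ring, running C6, C2, C5, C4, C7, C11 and back to C6. Two of its bonds are drawn double: C2-C6 and C7-C4. Between these two double bonds stand two methylene carbons, C5 and C11, and each carries two hydrogens. Where do the departing hydrogens sit? H5 stands on C5 and H11 stands on C11, and each of these carbons keeps its other hydrogen. How are C5 and C11 placed in the ring? They face each other across it: from C5 you reach C11 through C2 and C6 on one side, or through C4 and C7 on the other. What else sits at the reacting atoms? C2, C4 and C7 each bear one hydrogen. C6 bears no hydrogen; it carries a benzene ring, and that ring has a methyl ester group para to C6. None of the bonds of that ring or of the ester group stands among the changes. What happens to the carbon ring itself? C2-C6 and C7-C4, drawn double in the reactant, lose double-bond character. The four single bonds C5-C2, C5-C4, C6-C11 and C11-C7 gain double-bond character. What is new in the product is a second benzene ring, joined through C6 to the ring with the ester group, with one hydrogen left on C5 and one on C11. H5 and H11 leave as dihydrogen. Both barriers count from the reactant at its lowest located minimum, at B3LYP-D3(BJ)/def2-SVP, with geometries and harmonic frequencies of that level, as an ideal gas at 298.15 K and 1 atm; in this class one molecule passes through the saddle point. From electronic to Gibbs free energy a barrier adds three changes: zero-point energy, thermal enthalpy, and entropy times minus the temperature. 46.2 kcal/mol in electronic energy, 42.2 kcal/mol in free energy: a correction of -4.0 kcal/mol. 74 reactions counted for the class: a median correction of -4.0 kcal/mol, four in five between -4.3 kcal/mol and -3.5 kcal/mol; here it lies inside that range. Among these reactions a correction of -4.0 kcal/mol brought the electronic barrier to the one in free energy, within a margin of 0.5 kcal/mol, in at least four cases in five. For this reaction the median correction gives 42.2 kcal/mol, the computed barrier 42.2 kcal/mol: a gap of 0.0 kcal/mol, inside the margin.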